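Begin with the drawing and trust nothing else yet. One molecule, `CC[C:8]#[N+:7][N-:3]C`, carries an ethyl group on C8 and a methyl group on N3, and N7 stands between these two ends. The other, `C[C:2](CO)=[CH2:9]`, carries a methyl and a hydroxymethyl group on C2, while C9 is a methylene end with no substituent. The ethyl, methyl and hydroxymethyl groups keep all their own bonds in every drawing below.

What has to be settled at the outset? Which end meets which carbon. C8 and N3 must each bond to one carbon of the double bond, and there are two ways to pair them. On the path called substituted carbon at nitrogen, C8-C9 forms and N3-C2 forms: `CC[C:8]#[N+:7][N-:3]C.C[C:2](CO)=[CH2:9]>>CC[C:8]1=[N:7][N:3](C)[C@@:2](C)(CO)[CH2:9]1`. Here C2, with its two groups, ends up bonded to N3. On the path called substituted carbon at carbon, C8-C2 forms and N3-C9 forms: `CC[C:8]#[N+:7][N-:3]C.C[C:2](CO)=[CH2:9]>>CC[C:8]1=[N:7][N:3](C)[CH2:9][C@@:2]1(C)CO`. Here C2 ends up bonded to C8, and the methylene carbon sits on N3. Both products as drawn hold a five-membered ring, and in each of them C2-C9 drops to a single bond and N7-C8 drops from a triple to a double bond.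

Can the drawing alone choose between these pairings? The forecaster thought that it could. The forecaster reasoned that the largest frontier coefficient of the ethyl-bearing molecule would sit on C8. It reasoned that the alkene's larger coefficient would lie on C9. Matching those lobes should pair C8 with C9 and leave N3 to close onto C2. The forecaster also argued that C8 with its ethyl group should reach the open methylene C9 more readily than the substituted C2. The forecaster assumed that the small methyl on N3 would let that end take the substituted carbon. The forecaster expected that the path with the substituted carbon at nitrogen would have the lower barrier. It reasoned that the alkene's substituents would be only weakly directing. The forecaster also guessed a figure for the gap between the two barriers.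

Unless something else is named, an energy here is an electronic energy at ωB97M-V/def2-TZVP on geometries from B3LYP-D3(BJ)/def2-SVP in the gas phase and a barrier is counted from the separated molecules. On the two heights, the blind forecast that the substituted carbon at nitrogen path would have the lower barrier holds: the barrier in electronic energy above the separated molecules at ωB97M-V/def2-TZVP//B3LYP-D3(BJ)/def2-SVP in the gas phase on the substituted carbon at nitrogen path, 5.6 kcal/mol, is lower than that on the substituted carbon at carbon path, 7.1 kcal/mol. The blind forecast of 2.5 kcal/mol for the gap by which the substituted carbon at nitrogen path would lie below the other, both barriers taken in electronic energy above the separated molecules at ωB97M-V/def2-TZVP//B3LYP-D3(BJ)/def2-SVP in the gas phase, came out 1.0 kcal/mol too large, which counts as a hit.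

What, then, is the gap itself? The barrier in electronic energy above the separated molecules at ωB97M-V/def2-TZVP//B3LYP-D3(BJ)/def2-SVP in the gas phase of the substituted carbon at carbon path lies 1.5 kcal/mol above that of the substituted carbon at nitrogen path. The substituted carbon at nitrogen path is favoured over the substituted carbon at carbon path, of the paths computed.

Two heights still leave open what stands at the top of each path, and a careful reader will want the structures. At each transition state the reacting atoms form a ring of five atoms. How far apart are the atoms of the new bonds at that point? The optimised structures have lengths of 2.30 Å for C8-C9 and 2.49 Å for N3-C2 at the transition state of the substituted carbon at nitrogen path, against lengths of 2.34 Å for C8-C2 and 2.39 Å for N3-C9 at the transition state of the substituted carbon at carbon path.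

Distances alone do not tell how much bonding has taken place, and for that a measure has to be named. The bond orders are of Wiberg's kind, in the IAO basis, at B3LYP-D3(BJ)/def2-SVP. How far have the forming bonds come on each path? The mean share of their change in bond order that the two forming bonds have made at the transition state of the substituted carbon at nitrogen path, 22%, and that at the transition state of the substituted carbon at carbon path, 24%, are about the same. Where does that place the saddle points along the way? The transition state is early in both paths.

Do the two new bonds of a path keep pace with each other? The synchronicity at the transition state of the substituted carbon at carbon path, 0.98, is larger than that at the transition state of the substituted carbon at nitrogen path, 0.86.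

And what of the two products, once both rings are closed? The reaction energy in electronic energy between the separate, relaxed molecules of the two sides at ωB97M-V/def2-TZVP//B3LYP-D3(BJ)/def2-SVP in the gas phase on the substituted carbon at nitrogen path, -71.6 kcal/mol, is lower than that on the substituted carbon at carbon path, -69.9 kcal/mol.

One question remains: what barriers does the method behind the geometries give for the same two paths? The barrier in electronic energy above the separated molecules at B3LYP-D3(BJ)/def2-SVP in the gas phase on the substituted carbon at carbon path, 3.7 kcal/mol, is higher than that on the substituted carbon at nitrogen path, 2.1 kcal/mol.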